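`C[S@@:1](=O)[O:5][CH2:6][C:8]#[C:7]c1ccncc1`

C7-S1 has to be made and C6-O5 has to be broken in `C[S@@:1](=O)[O:5][CH2:6][C:8]#[C:7]c1ccncc1>>C[S:1](=O)(=[O:5])[C:7](c1ccncc1)=[C:8]=[CH2:6]`. The step drawn here, read from left to right, is a [2,3] rearrangement of a propargyl sulfinate to an allenyl sulfone. In the reactant, S1 is a stereocentre as drawn and carries a methyl group, a doubly bonded oxygen and O5, the singly bonded oxygen that links it to the methylene carbon C6. C6 stands on the alkyne carbon C8, and C8 is triple-bonded to C7, whose other neighbour is a pyridine ring, attached through the ring carbon opposite the nitrogen. The reacting atoms S1, O5, C6, C8 and C7 form a ring of five atoms at the saddle point. In the product, S1 is bonded to C7 and bears two doubly bonded oxygens, as O5-S1 rises to a double bond. C7 now carries the sulfonyl sulfur and the pyridine ring. C7-C8 is drawn double and C8-C6 rises to a double bond, giving an allene that ends in the methylene carbon C6. Gas phase, electronic energies, barriers from the reactant at its lowest located minimum; the geometries come from B3LYP-D3(BJ)/def2-SVP. 33.0 kcal/mol at B3LYP-D3(BJ)/def2-SVP, 27.3 kcal/mol at ωB97M-V/def2-TZVP: this step's barrier moves by -5.7 kcal/mol between the two. In its class the 85 steps computed alike have a median move of -4.6 kcal/mol; eight of ten of those steps lie between -6.4 kcal/mol and +0.5 kcal/mol: this step lies inside that span. The steps scatter around the class's median move, -4.6 kcal/mol, by more than its size, so mind the allowance first; take what B3LYP-D3(BJ)/def2-SVP gives for the barrier of a next step computed alike, add the class's median, and the result estimates the ωB97M-V/def2-TZVP barrier within an allowance of 5.1 kcal/mol: among the steps counted the allowance covered eight of ten or more. With nothing added this step's barriers at B3LYP-D3(BJ)/def2-SVP and at ωB97M-V/def2-TZVP lie 5.7 kcal/mol apart; with the median added the sum reads 28.4 kcal/mol and misses by 1.1 kcal/mol: within the allowance. The 85 steps counted include this step.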